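The groups on and next to the reacting atoms stand in the drawn equation `CNC(=O)[CH:9]=[CH2:1].FC(F)(F)[C:8](=[O:10])[O:3][OH:6]>>CNC(=O)[C@@H:9]1[CH2:1][O:6]1.FC(F)(F)[C:8]([OH:10])=[O:3]`. The step drawn here, read from left to right, is an epoxidation of an alkene by a peracid (the Prilezhaev reaction). In the alkene, C1 is a methylene end bearing two hydrogens, and C9 bears one hydrogen and the carbonyl carbon of an amide group, whose nitrogen carries one hydrogen and one methyl group. In the peracid, C8 is the carbonyl carbon: it bears a trifluoromethyl group, a double bond to O10 and a single bond to O3. O3 is joined to O6, and O6 carries H6, so the peracid ends in a hydroperoxy group. The atoms O10, C8, O3, O6 and H6 make up an open chain in this drawn molecule.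

O6 is the oxygen that passes from the peracid to the alkene. C1-O6 forms and C9-O6 forms, and C1-C9 drops to a single bond. On the peracid side, O6-O3 breaks and O6-H6 breaks in the same step. H6 moves to the carbonyl oxygen, where H6-O10 forms. At C8, C8-O10 drops to a single bond and O3-C8 rises to a double bond. The amide group, the methyl group and the trifluoromethyl group stay as drawn on both sides. New in the epoxide is a three-membered ring of C1, C9 and O6, in which C9 keeps the amide group and one hydrogen, with its configuration drawn, and C1 keeps two hydrogens. The other product is trifluoroacetic acid, with the former H6 on O10 and O3 as its carbonyl oxygen.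

On geometries from B3LYP-D3(BJ)/def2-SVP throughout: electronic energies in the gas phase, with barriers from the separated molecules. This step's barrier is 24.7 kcal/mol at M06-2X/def2-TZVP and 20.8 kcal/mol at ωB97M-V/def2-TZVP: it moves by -3.9 kcal/mol. Over 176 steps of the class, computed alike, that change has a median of -3.9 kcal/mol; its middle eight tenths run from -4.4 kcal/mol to -3.1 kcal/mol: this step lies inside that span. A next step of this class computed alike: its barrier at M06-2X/def2-TZVP plus the class's median, give or take 0.8 kcal/mol, is what to expect at ωB97M-V/def2-TZVP: it held in eight of ten or more of these steps. For this step the sum is 20.8 kcal/mol and the barrier at ωB97M-V/def2-TZVP 20.8 kcal/mol: 0.0 kcal/mol apart, within the allowance; with nothing added the two barriers lie 3.9 kcal/mol apart; this step is one of the 176 steps counted.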